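In this case the forecaster could see the two structures, the bonds that change, the level of theory, the medium and the question asked; it could see no number from the calculation. The step placed before it is `C[C:1](=O)[O:2]/[C:3](C)=[CH:7]\[C:5](c1ncco1)=[O:9]>>C[C:1](=O)[O:9]/[C:5](c1ncco1)=[CH:7]\[C:3](C)=[O:2]`. The step drawn here, read from left to right, is a 1,5-shift of an acyl group between the two oxygens of an enol ester of a 1,3-dicarbonyl compound.

The drawing settles several things. In the reactant the acetyl carbon C1 is bonded to the enol oxygen O2; in the product it is bonded to O9, the former carbonyl oxygen. O2 stands on C3, which also bears a methyl group, and O9 stands on C5, which also bears the oxazole ring. C7 links C3 and C5, so the five atoms O2, C3, C7, C5 and O9 form one open chain. O9-C1 forms and O2-C1 breaks. Along the chain, C3-O2 and C5-C7 rise to double bonds, while O9-C5 and C7-C3 drop to single bonds.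

The forecaster pictured C1 passing between the two oxygens, and it reasoned that double-bond character would shift along the chain. It reasoned that both sides are enol esters of the same unsymmetrical diketone and that the energy change would be close to zero. The transition state should then sit near the middle of the coordinate, neither early nor late. The forecaster argued that C1 would have to bend out of planarity with two partial bonds held at once. The forecaster judged that these demands would set the height of the barrier without help from solvent or catalyst. The forecaster reasoned that the reactant side is marginally more stable, so the breaking bond O2-C1 should be slightly shorter than the forming bond O9-C1 at the transition state, but this runs Hammond's postulate backwards: a more stable reactant points to a later transition state, with the breaking bond the longer of the two. The forecaster guessed a figure for the barrier and a figure for each of these two lengths.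

The calculation can now be taken one quantity at a time. For the energies, energies are given in electronic energy with zero-point energy at ωB97M-V/def2-TZVP//B3LYP-D3(BJ)/def2-SVP in the gas phase, unless something else is named, and a barrier is counted from the reactant at its lowest located minimum. The step as a whole comes with a 0.4 kcal/mol reaction energy in electronic energy with zero-point energy between the separate, relaxed molecules of the two sides at ωB97M-V/def2-TZVP//B3LYP-D3(BJ)/def2-SVP in the gas phase. Crossing the saddle point takes a barrier of 14.9 kcal/mol in electronic energy with zero-point energy above the reactant at its lowest located minimum at ωB97M-V/def2-TZVP//B3LYP-D3(BJ)/def2-SVP in the gas phase. The blind forecast of 29.0 kcal/mol for the barrier in electronic energy with zero-point energy above the reactant at its lowest located minimum at ωB97M-V/def2-TZVP//B3LYP-D3(BJ)/def2-SVP in the gas phase came out 14.1 kcal/mol too high.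

That saddle point has a single imaginary frequency of 381i cm-1. Its geometry comes next, beginning with the bond that breaks. The computed path starts from O2-C1 measuring 1.39 Å at the reactant end of the path and passes through O2-C1 measuring 1.76 Å at the transition state. The forecast of 1.95 Å for O2-C1 came out 0.19 Å too long. The forming bond stands at O9-C1 measuring 1.75 Å and ends as O9-C1 measuring 1.39 Å at the product end of the path. The blind forecast of 2.05 Å for O9-C1 at the transition state came out 0.30 Å too long. Set side by side, O9-C1 at the transition state, 1.75 Å, and O2-C1, 1.76 Å, are about the same.

Turning to how far each bond has changed, charges are IAO charges and bond orders are Wiberg bond orders in the IAO basis, at B3LYP-D3(BJ)/def2-SVP. The two bonds to the acetyl carbon show a bond order of 0.46 for O9-C1 at the transition state and a bond order of 0.45 for O2-C1. On the chain, the two bonds headed for double-bond character show a bond order of 1.35 for C5-C7 and a bond order of 1.41 for C3-O2. The two headed for single bonds show a bond order of 1.37 for O9-C5 and a bond order of 1.34 for C7-C3.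

The reacting atoms can be read in the same way, each in the reactant and at the saddle point. The departing oxygen shows a charge of -0.33 e on O2 at the reactant end of the path and then a charge of -0.39 e on O2 at the transition state. The receiving oxygen shows a charge of -0.42 e on O9 at the reactant end of the path and then a charge of -0.39 e on O9 at the transition state. The acetyl carbon shows a charge of 0.54 e on C1 at the reactant end of the path and then a charge of 0.55 e on C1 at the transition state.

How far along do the two main bonds stand? O9-C1 has covered 48% of the way to its product bond order, and O2-C1 has covered 54% of the way to its product bond order. The two forming and breaking bonds have made 51% of their change in bond order on average. Along the path the bonds change in one stage. The blind forecast that the transition state would be central holds: the saddle point is central.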